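On seeing `CC(C)O[C:9]1=[CH:1][C:6](C)(C)[S:2][CH:3]=[CH:8]1>>CC(C)O/[C:9]([CH:1]=[C:6](C)C)=[CH:8]/[CH:3]=[S:2]`, the forecaster thought of the sulfur end of the product: a carbon-sulfur double bond should be a poor pi bond. As drawn, from left to right, this step is a six-electron ring opening of a 2H-thiopyran, in which the bond from sulfur to the saturated ring carbon breaks, to an open-chain thiocarbonyl compound with a cis middle double bond.

The ring as drawn has six atoms. C9 carries the isopropoxy group and is double-bonded to C1, C6 is saturated and carries two methyl groups, S2 links C6 to C3, and C3 is double-bonded to C8. S2-C6 is the bond that breaks. In the open form, S2-C3, C6-C1 and C9-C8 are double bonds, while C1-C9 and C8-C3 are single bonds.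

The forecaster weighed the poor new pi bond against the normal single bond lost from the ring. It concluded that the opening should cost energy. It reasoned that the transition state should therefore look like the open product and lie late on the path. The substituents were expected to make the cleavage easier. The forecaster pictured a polarised opening, with partial positive charge on the carbon end of the breaking bond and the electrons on sulfur. The two methyl groups on C6 should stabilise that charge, and the isopropoxy group should pass its lone pair onto C1, the neighbour of C6. The polarizable lone pairs of sulfur should take up the negative end. The forecaster judged that these effects would lower the barrier, but it argued that the cost of making the thiocarbonyl group would still weigh on it. The S2-C6 distance at the saddle point was expected to lie beyond that of a normal single bond.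

Here the level is B3LYP-D3(BJ)/def2-TZVP//B3LYP-D3(BJ)/def2-SVP in the gas phase, energies are told in electronic energy and a barrier is measured from the reactant at its lowest located minimum, save where something else is named. The two ends of the step are separated by a reaction energy that comes to 8.1 kcal/mol in electronic energy between the reactant and the product, each at its lowest located minimum at B3LYP-D3(BJ)/def2-TZVP//B3LYP-D3(BJ)/def2-SVP in the gas phase. Between them the calculation arrives at a barrier of 18.5 kcal/mol in electronic energy above the reactant at its lowest located minimum at B3LYP-D3(BJ)/def2-TZVP//B3LYP-D3(BJ)/def2-SVP in the gas phase. The blind forecast of 29.0 kcal/mol for the barrier in electronic energy above the reactant at its lowest located minimum at B3LYP-D3(BJ)/def2-TZVP//B3LYP-D3(BJ)/def2-SVP in the gas phase lies 10.5 kcal/mol over the calculated value. The path runs in one stage.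

Attention then passes to the breaking bond, where the optimised structures have S2-C6 at 1.87 Å at the reactant end of the path and S2-C6 at 2.59 Å at the transition state. The forecast of 2.45 Å for S2-C6 is 0.14 Å shorter than the calculated value and counts as a hit.

The remaining bonds of the ring describe the same saddle point. Charges are IAO charges and bond orders are Wiberg bond orders in the IAO basis, at B3LYP-D3(BJ)/def2-SVP. The breaking bond itself appears as S2-C6 with a bond order of 0.30 at the transition state. S2-C6 has covered 70% of the way to its product bond order. Around the ring, the structure has S2-C3 with a bond order of 1.50, C6-C1 with a bond order of 1.47 and C9-C8 with a bond order of 1.32. The same structure has C1-C9 with a bond order of 1.28 and C8-C3 with a bond order of 1.43. As to the position of the saddle point on the path, the blind forecast that the transition state would be late holds: the saddle point is late. With the geometries unchanged, a better level, ωB97M-V/def2-TZVP, gives this step a barrier of 26.6 kcal/mol and a reaction energy of +13.9 kcal/mol.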